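On the left of `O=c1o[cH:3][cH:4][cH:8][cH:6]1.C[Se][CH:7]=[CH2:9]>>C[Se][C@H:7]1[C@H:3]2OC(=O)[C@H:6]([CH:8]=[CH:4]2)[CH2:9]1`, C3 carries the ring oxygen of the lactone and C6 stands next to its carbonyl carbon. On the alkene, C7 carries selenium with its methyl group, and C9 is an unsubstituted methylene end. The lactone group links C3 to C6 and stays as a bridge in the product. C6-C9 and C3-C7 are the two bonds that form, and C8-C4 rises to a double bond. C4-C3, C6-C8 and C9-C7 each drop to a single bond.

The step drawn here, read from left to right, is a Diels-Alder reaction of a 2-pyrone with an alkene.

The forecaster reasoned that the ring would give up delocalization of its oxygen lone pair and carbonyl on the way to the saddle point. The forecaster judged the selenium-bearing alkene to be only moderately activated. It reasoned that both costs should put the barrier above that of plain butadiene. The forecaster argued that two pi bonds turning into two sigma bonds should release energy. It thought the release would be reduced because the delocalized lactone would be sacrificed and the bridged product would carry a cost of its own.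

Before any height can be named, unless the sentence names something else, read every energy as electronic energy at ωB97M-V/def2-TZVP on geometries from B3LYP-D3(BJ)/def2-SVP in the gas phase and every barrier as measured from the separated molecules. The calculation assigns the saddle point a barrier of 21.8 kcal/mol above the separated molecules, in electronic energy at ωB97M-V/def2-TZVP//B3LYP-D3(BJ)/def2-SVP in the gas phase. As to that height, the blind forecast of 24.0 kcal/mol for the barrier in electronic energy above the separated molecules at ωB97M-V/def2-TZVP//B3LYP-D3(BJ)/def2-SVP in the gas phase proved 2.2 kcal/mol too high.

The kind of energy comes next. Zero-point energy enters with a barrier of 23.4 kcal/mol above the separated molecules, in electronic energy with zero-point energy at ωB97M-V/def2-TZVP//B3LYP-D3(BJ)/def2-SVP in the gas phase. The enthalpy scale shows a barrier of 22.7 kcal/mol above the separated molecules, in enthalpy at ωB97M-V/def2-TZVP//B3LYP-D3(BJ)/def2-SVP in the gas phase. Free energy brings a barrier of 37.0 kcal/mol above the separated molecules, in free energy (harmonic, 1 atm) at ωB97M-V/def2-TZVP//B3LYP-D3(BJ)/def2-SVP in the gas phase. Treating the low modes after Grimme yields a barrier of 37.4 kcal/mol above the separated molecules, in free energy (low modes after Grimme, 1 atm) at ωB97M-V/def2-TZVP//B3LYP-D3(BJ)/def2-SVP in the gas phase. The standard state of a free energy for dissolved species is the reference concentration at which every species is taken to stand. The molar reference yields a barrier of 35.2 kcal/mol above the separated molecules, in free energy (harmonic, 1 M) at ωB97M-V/def2-TZVP//B3LYP-D3(BJ)/def2-SVP in the gas phase. With both the low-mode treatment and that reference, the saddle point stands at a barrier of 35.5 kcal/mol above the separated molecules, in free energy (low modes after Grimme, 1 M) at ωB97M-V/def2-TZVP//B3LYP-D3(BJ)/def2-SVP in the gas phase.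

From where is the climb counted? Everything so far starts from the separated molecules. The two partners also form a complex, and this minimum at the reactant end of the path is a starting point of its own. Counted from it, the calculation has a barrier of 28.4 kcal/mol above the complex of the two partners, in electronic energy at ωB97M-V/def2-TZVP//B3LYP-D3(BJ)/def2-SVP in the gas phase. The same complex as zero gives a barrier of 32.1 kcal/mol above the complex of the two partners, in free energy (harmonic, 1 atm) at ωB97M-V/def2-TZVP//B3LYP-D3(BJ)/def2-SVP in the gas phase. Counted from the complex of the two partners the barrier in electronic energy at B3LYP-D3(BJ)/def2-SVP in the gas phase is 8.8 kcal/mol higher than counted from the separated molecules. One caution: in a basis of this size each partner borrows the other's basis functions once the two are close, which lowers the complex and the transition state by a few kcal/mol against the separated molecules (basis-set superposition).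

The path ends at the bicyclic lactone. The two minima differ by a reaction energy that comes to -23.5 kcal/mol between the minima at the two ends of the path, in electronic energy at ωB97M-V/def2-TZVP//B3LYP-D3(BJ)/def2-SVP in the gas phase. The geometry level returns a reaction energy that comes to -17.1 kcal/mol between the minima at the two ends of the path, in electronic energy at B3LYP-D3(BJ)/def2-SVP in the gas phase. The separate molecules show a reaction energy that comes to -30.2 kcal/mol between the separate, relaxed molecules of the two sides, in electronic energy at ωB97M-V/def2-TZVP//B3LYP-D3(BJ)/def2-SVP in the gas phase. The blind forecast of -18.0 kcal/mol for the reaction energy in electronic energy between the separate, relaxed molecules of the two sides at ωB97M-V/def2-TZVP//B3LYP-D3(BJ)/def2-SVP in the gas phase proved 12.2 kcal/mol too high.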